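In `[CH:4]#[N+:3][CH2-:1].c1ccc(CC[C:9]#[CH:5])cc1>>c1ccc(CC[C:9]2=[CH:5][CH:4]=[N:3][CH2:1]2)cc1`, two new bonds have to be made, C4-C5 and C1-C9. Nothing has to be cut completely: C5-C9 and N3-C4 are each drawn triple on the left and double on the right. C4 and C1 are the two ends of the three-atom chain through N3, and the drawing of that partner puts a formal positive charge on N3 and a formal negative charge on C1. In the other partner, C5 bears a hydrogen and C9 bears the two-carbon chain that ends in a phenyl ring. The product is drawn with a five-membered ring and no formal charges.

The step drawn here, read from left to right, is a 1,3-dipolar cycloaddition of a nitrile ylide to an alkyne.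

How high is the barrier of this step? Which kind of energy does a quoted barrier belong to, and how far does the number move with that choice, with the method and with the surrounding medium?

What follows is electronic energy at ωB97M-V/def2-TZVP on geometries from B3LYP-D3(BJ)/def2-SVP in the gas phase wherever nothing else is named, with each barrier counted from the separated molecules. On that footing the calculation finds a barrier in electronic energy above the separated molecules at ωB97M-V/def2-TZVP//B3LYP-D3(BJ)/def2-SVP in the gas phase that comes to 8.4 kcal/mol.

The first correction to the bare electronic energy is the vibrational zero point, which gives a barrier in electronic energy with zero-point energy above the separated molecules at ωB97M-V/def2-TZVP//B3LYP-D3(BJ)/def2-SVP in the gas phase that comes to 9.8 kcal/mol. Seen as a shift, going from electronic energy to electronic energy with zero-point energy at B3LYP-D3(BJ)/def2-SVP in the gas phase raises the barrier, counted from the separated molecules, by 1.4 kcal/mol.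

The enthalpy of activation is the difference in enthalpy between the saddle point and the separated molecules, which includes zero-point and thermal energy along with the electronic energy. Here the step has a barrier in enthalpy above the separated molecules at ωB97M-V/def2-TZVP//B3LYP-D3(BJ)/def2-SVP in the gas phase that comes to 9.2 kcal/mol. For the step at hand, going from electronic energy to enthalpy at B3LYP-D3(BJ)/def2-SVP in the gas phase moves the barrier, counted from the separated molecules, by 0.8 kcal/mol, which counts as about the same.

Free energy comes next, and the harmonic treatment gives a barrier in free energy (harmonic, 1 atm) above the separated molecules at ωB97M-V/def2-TZVP//B3LYP-D3(BJ)/def2-SVP in the gas phase that comes to 21.9 kcal/mol. Going from electronic energy to free energy (harmonic, 1 atm) at B3LYP-D3(BJ)/def2-SVP in the gas phase raises the barrier, counted from the separated molecules, by 13.5 kcal/mol. The low-mode treatment gives a barrier in free energy (low modes after Grimme, 1 atm) above the separated molecules at ωB97M-V/def2-TZVP//B3LYP-D3(BJ)/def2-SVP in the gas phase that comes to 22.3 kcal/mol. Going from electronic energy to free energy (low modes after Grimme, 1 atm) at B3LYP-D3(BJ)/def2-SVP in the gas phase raises the barrier, counted from the separated molecules, by 13.9 kcal/mol. The other standard state gives a barrier in free energy (harmonic, 1 M) above the separated molecules at ωB97M-V/def2-TZVP//B3LYP-D3(BJ)/def2-SVP in the gas phase that comes to 20.0 kcal/mol, and with the low-mode treatment a barrier in free energy (low modes after Grimme, 1 M) above the separated molecules at ωB97M-V/def2-TZVP//B3LYP-D3(BJ)/def2-SVP in the gas phase that comes to 20.4 kcal/mol. As shifts, going from electronic energy to free energy (harmonic, 1 M) at B3LYP-D3(BJ)/def2-SVP in the gas phase raises the barrier, counted from the separated molecules, by 11.6 kcal/mol, and going from electronic energy to free energy (low modes after Grimme, 1 M) at B3LYP-D3(BJ)/def2-SVP in the gas phase raises the barrier, counted from the separated molecules, by 12.0 kcal/mol.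

How far does the barrier move with the functional and the basis set, on unchanged geometries? With the saddle point and the minima on both sides kept as optimised at B3LYP-D3(BJ)/def2-SVP, the barrier in electronic energy above the separated molecules in the gas phase comes to 5.9 kcal/mol at B3LYP-D3(BJ)/def2-SVP, 4.3 kcal/mol at B3LYP-D3(BJ)/6-31G(d), 8.5 kcal/mol at ωB97X-D/6-311+G(d,p), 9.9 kcal/mol at ωB97X-D/def2-TZVP and 8.4 kcal/mol at ωB97M-V/def2-TZVP. Against the level of the geometries, in electronic energy in the gas phase, the change from B3LYP-D3(BJ)/def2-SVP to B3LYP-D3(BJ)/6-31G(d)//B3LYP-D3(BJ)/def2-SVP lowers the barrier, counted from the separated molecules, by 1.6 kcal/mol. In electronic energy in the gas phase, the change from B3LYP-D3(BJ)/def2-SVP to ωB97X-D/6-311+G(d,p)//B3LYP-D3(BJ)/def2-SVP raises the barrier, counted from the separated molecules, by 2.6 kcal/mol, and in electronic energy in the gas phase, the change from B3LYP-D3(BJ)/def2-SVP to ωB97X-D/def2-TZVP//B3LYP-D3(BJ)/def2-SVP raises the barrier, counted from the separated molecules, by 4.0 kcal/mol.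

And with a continuum solvent around the same saddle point? Going from the gas phase to a conductor-like polarizable continuum model of acetonitrile at B3LYP-D3(BJ)/def2-SVP, in electronic energy, raises the barrier, counted from the separated molecules, by 3.3 kcal/mol, and going from the gas phase to the SMD (solvation model based on density) continuum model of acetonitrile at B3LYP-D3(BJ)/def2-SVP, in electronic energy, raises the barrier, counted from the separated molecules, by 3.0 kcal/mol. Going from the gas phase to a conductor-like polarizable continuum model of toluene at B3LYP-D3(BJ)/def2-SVP, in electronic energy, raises the barrier, counted from the separated molecules, by 1.8 kcal/mol, and going from the gas phase to the SMD (solvation model based on density) continuum model of toluene at B3LYP-D3(BJ)/def2-SVP, in electronic energy, raises the barrier, counted from the separated molecules, by 1.7 kcal/mol.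

Beyond the saddle point lies the product with its five-membered ring. The path ends with a -86.7 kcal/mol reaction energy in electronic energy between the minima at the two ends of the path at B3LYP-D3(BJ)/def2-SVP in the gas phase. The step has a -90.0 kcal/mol reaction energy in electronic energy between the minima at the two ends of the path at ωB97M-V/def2-TZVP//B3LYP-D3(BJ)/def2-SVP in the gas phase.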